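`Cl[C:9]#[N+:8][O-:2].COC(=O)[C:3](OC(C)=O)=[CH2:7]`

Five atoms make up the ring where the bonds change: C9, N8, O2, C7 and C3. Three of them come from one molecule and two from the other. Whole reaction, for reference: `Cl[C:9]#[N+:8][O-:2].COC(=O)[C:3](OC(C)=O)=[CH2:7]>>COC(=O)[C@:3]1(OC(C)=O)[C:9](Cl)=[N:8][O:2][CH2:7]1`.

The three-atom side is `[O-][N+]#CCl`, a nitrile oxide with a chlorine on its carbon. Labelled, it reads `Cl[C:9]#[N+:8][O-:2]`: chlorine on C9, a triple bond from C9 to N8, and O2 on N8. N8 carries the formal plus charge and O2 the formal minus. Chlorine is the one substituent here, and it sits right on a reacting atom.

The two-atom side is the alkene `C=C(OC(C)=O)C(=O)OC`, labelled `COC(=O)[C:3](OC(C)=O)=[CH2:7]`. Its carbon-carbon double bond joins C3 to C7. C7 is a bare methylene end with two hydrogens. C3 bears two groups: the methyl ester, attached through its carbonyl carbon, and the acetoxy group, attached through oxygen. So all the substitution on this side is on one alkene carbon.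

Two bonds form: C9-C3 joins the carbon end of the three-atom unit to the substituted alkene carbon, and O2-C7 joins its oxygen end to the methylene. With those two new bonds, C9-N8 goes from a triple bond to a double bond as drawn, and C3-C7 drops to a single bond.

The product is `COC(=O)[C@@]1(OC(C)=O)CON=C1Cl`, labelled `COC(=O)[C@:3]1(OC(C)=O)[C:9](Cl)=[N:8][O:2][CH2:7]1`, an isoxazoline. Going round its five-membered ring: C3, C9, N8, O2, C7, and back to C3. The chlorine stays on C9, now a ring carbon double-bonded to N8. O2 links N8 to the methylene C7. C3 is now a quaternary ring carbon, drawn as a stereocentre, and it keeps both the methyl ester and the acetoxy group.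

48 reactions that we have computed ourselves make up a card of this reaction's class: each, as drawn, a 1,3-dipolar cycloaddition of a nitrile oxide to an alkene, each with a path that joins its two ends; all of them are computed here along the path that bonds the substituted carbon of the alkene to the carbon end of the dipole, pair a nitrile oxide with a 1,1-disubstituted alkene, and vary in the group on the nitrile oxide's carbon and in the group on the acrylate carbon that bears the ester. Energies are electronic energies at ωB97M-V/def2-TZVP//B3LYP-D3(BJ)/def2-SVP in the gas phase; a barrier counts from the separated molecules. Eight of ten barriers of the card lie between 9.2 kcal/mol and 14.7 kcal/mol; the median is 11.9 kcal/mol. As an estimate for a member left out, the median of the others has a mean absolute error of 1.8 kcal/mol; for 58% of the members it lies within two kcal/mol. Made without this reaction, the estimate is 11.9 kcal/mol. The calculation gives a barrier of 9.8 kcal/mol. Among the card's barriers this one lies inside the span that holds eight of ten. The estimate came out 2.1 kcal/mol too high, a miss about as large as the card's mean error of 1.8 kcal/mol. At the saddle point, C9-C3 measures 2.20 Å to 2.29 Å in eight of ten of the card's reactions, 2.24 Å by the card's estimate and 2.29 Å in the calculation; O2-C7 measures 2.11 Å to 2.25 Å in eight of ten of the card's reactions, 2.20 Å by the card's estimate and 2.24 Å in the calculation. As judged by how far its bonds have changed, the saddle point is early.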